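A: Start with what is drawn in `CO[C:4](=[CH2:3])[O:9][CH2:1][C:8](C(F)F)=[CH2:6]`. C4 carries a methoxy group and is double-bonded to the methylene C3. C4 also holds O9, and O9 is joined to the methylene C1. C1 is bonded to C8, which carries a difluoromethyl group and is double-bonded to the methylene C6.

B: So the substituents stand on C4 and C8, and C3 and C6 are bare methylene ends?

A: Yes. C3 and C6 each hold two hydrogens and nothing else.

B: Which bonds must change to reach `C=C(CCC(=O)OC)C(F)F`?

A: C3-C6 forms and O9-C1 breaks. C4-O9 rises to a double bond, C1-C8 rises to a double bond, C3-C4 drops to a single bond, and C8-C6 drops to a single bond. The methoxy group stays on C4, now part of an ester group, and the difluoromethyl group stays on C8. With labels, the reaction is `CO[C:4](=[CH2:3])[O:9][CH2:1][C:8](C(F)F)=[CH2:6]>>CO[C:4]([CH2:3][CH2:6][C:8](C(F)F)=[CH2:1])=[O:9]`.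

B: Then where is the fork? Both routes seem to need those same bonds.

A: They do, and they share the product as well. The paths go by the shape of the transition state, where the reacting atoms form a ring of six atoms: a chair on one path, a boat on the other.

B: What would one expect from the structures alone?

A: The forecaster reasoned that the chair would keep the partial bonds staggered. It expected that the boat would eclipse the O9-C4 and C1-C8 segments and push its flagpole positions toward one another. The forecaster thought that both substituents stand at internal ring positions and would not discriminate strongly between the two shapes. The forecaster expected that the chair would have the lower barrier, by a margin typical of an unconstrained rearrangement. The level is ωB97M-V/def2-TZVP//B3LYP-D3(BJ)/def2-SVP in the gas phase and the energies are given in electronic energy, unless something else is named; a barrier is counted from the reactant at its lowest located minimum. On the ordering of the two barriers, the blind forecast that the chair path would have the lower barrier holds: the barrier in electronic energy above the reactant at its lowest located minimum at ωB97M-V/def2-TZVP//B3LYP-D3(BJ)/def2-SVP in the gas phase on the chair path, 23.4 kcal/mol, is lower than that on the boat path, 26.6 kcal/mol.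

B: How wide is the gap between them?

A: The barrier in electronic energy above the reactant at its lowest located minimum at ωB97M-V/def2-TZVP//B3LYP-D3(BJ)/def2-SVP in the gas phase of the chair path lies 3.2 kcal/mol below that of the boat path, and the chair path is favoured over the boat path, of the paths computed. The blind forecast of 4.0 kcal/mol for the gap by which the chair path would lie below the other, both barriers taken in electronic energy above the reactant at its lowest located minimum at ωB97M-V/def2-TZVP//B3LYP-D3(BJ)/def2-SVP in the gas phase, came out 0.8 kcal/mol too large, which counts as a hit.

B: What of the reaction energy on each path?

A: The reaction energy in electronic energy between the separate, relaxed molecules of the two sides at ωB97M-V/def2-TZVP//B3LYP-D3(BJ)/def2-SVP in the gas phase on the boat path, -37.2 kcal/mol, and that on the chair path, -37.2 kcal/mol, are about the same.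

B: Now the transition states. How far along are the changing bonds?

A: The charges are IAO charges and the bond orders are of Wiberg's kind, in the IAO basis, at B3LYP-D3(BJ)/def2-SVP. The transition state is early in both paths. On the chair path, C3-C6 has covered 31% of the way to its product bond order at the chair transition state, and O9-C1 has covered 40% of the way to its product bond order.

B: And on the boat path?

A: There, C3-C6 has covered 26% of the way to its product bond order at the boat transition state, and O9-C1 has covered 46% of the way to its product bond order. At the boat transition state, O9-C1 is further along than C3-C6.

B: Set the breaking bond of the two paths side by side.

A: The share of its change in bond order that O9-C1 has made at the boat transition state, 46%, is larger than that at the chair transition state, 40%.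

B: What do the charges in the ring add?

A: At C3 the two transition states differ: the charge on C3 at the chair transition state, -0.35 e, is more positive than that at the boat transition state, -0.38 e. Elsewhere in the ring, the two paths are about the same in the charge on O9, the charge on C1 and the charge on C6, all at the transition state.

B: Is there a second pair of barriers to set beside the first?

A: Yes: the barrier in electronic energy above the reactant at its lowest located minimum at B3LYP-D3(BJ)/def2-SVP in the gas phase on the boat path, 21.2 kcal/mol, is higher than that on the chair path, 19.3 kcal/mol.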